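`C=[C:4](N)[CH:2]([OH:3])[C:7](C)=[O:8]`

Four bonds have to be exchanged in this step: C7-C4 forms and O8-H3 forms, while C2-C4 breaks and O3-H3 breaks. Written with its labels, the reaction is `C=[C:4](N)[CH:2]([OH:3])[C:7](C)=[O:8]>>C=[C:4](N)[C:7](C)([OH:8])[CH:2]=[O:3]`. In the reactant `C=[C:4](N)[CH:2]([OH:3])[C:7](C)=[O:8]` the carbon C4, which carries the amino group and a terminal methylene group, is attached to C2, and C2 bears the hydroxyl group made of O3 and H3. Next to C2 stands the ketone carbon C7 with its methyl group and its oxygen O8. In the product `C=[C:4](N)[C:7](C)([OH:8])[CH:2]=[O:3]` the group built on C4 has moved from C2 to the neighbouring C7, and H3 has passed from O3 to O8. Along with this, C2-O3 rises to a double bond and C7-O8 drops to a single bond, so the carbon that held the alcohol ends as an aldehyde carbon and the former ketone carbon ends as a tertiary alcohol carbon. At the saddle point the reacting atoms form a ring of six atoms.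

The structures of the saddle point and of the minima on both sides were optimised at B3LYP-D3(BJ)/def2-SVP in the gas phase; every further level enters as a single point on those structures. Two questions are then open. How high is the barrier for exchanging these four bonds in the same step? And how much does that number move when the level is changed while the structures are kept?

A convention comes before any energy: the level is B3LYP-D3(BJ)/def2-SVP in the gas phase and the energies are given in electronic energy, unless something else is named; a barrier is counted from the minimum at the reactant end of the path. For the barrier itself, keeping the structures of the saddle point and of the minima on both sides as B3LYP-D3(BJ)/def2-SVP gave them, the barrier in electronic energy above the minimum at the reactant end of the path in the gas phase is 45.1 kcal/mol at B3LYP-D3(BJ)/def2-SVP, 45.6 kcal/mol at B3LYP/def2-SVP and 48.0 kcal/mol at M06-2X/def2-TZVP.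

The reaction energies can be set out in the same order of levels. The calculation gives a 6.1 kcal/mol reaction energy in electronic energy between the minima at the two ends of the path at B3LYP-D3(BJ)/def2-SVP in the gas phase. Next comes a 6.6 kcal/mol reaction energy in electronic energy between the minima at the two ends of the path at B3LYP/def2-SVP//B3LYP-D3(BJ)/def2-SVP in the gas phase. The third value is a 5.8 kcal/mol reaction energy in electronic energy between the minima at the two ends of the path at M06-2X/def2-TZVP//B3LYP-D3(BJ)/def2-SVP in the gas phase.

What remains are the shifts of the barrier against the level of the geometry. As for the dispersion correction, at B3LYP-D3(BJ)/def2-SVP, in electronic energy, the D3(BJ) dispersion term moves the barrier, counted from the minimum at the reactant end of the path, by 0.5 kcal/mol, which counts as about the same. For the remaining level, set against B3LYP-D3(BJ)/def2-SVP, M06-2X/def2-TZVP//B3LYP-D3(BJ)/def2-SVP raises the barrier, counted from the minimum at the reactant end of the path, by 2.9 kcal/mol, both in electronic energy in the gas phase.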